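Student: How far along its path does the saddle point of this step lie, and where does that put it among steps of its own class, `CC(C)(C)OC(=O)[CH:3]=[N+:4]=[N-:9].Cl[C:6]#[CH:7]>>CC(C)(C)OC(=O)[C@H:3]1[N:4]=[N:9][CH:7]=[C:6]1Cl`?

Tutor: Take the bonds that have to be made and changed: C3-C6 and N9-C7 form, C3-N4 drops to a single bond, and the triple bond C6-C7 drops to a double bond. The step drawn here, read from left to right, is a 1,3-dipolar cycloaddition of a diazo compound to an alkyne.

Now let us read the two molecules one at a time, atom by atom. The diazo compound is `CC(C)(C)OC(=O)[CH:3]=[N+:4]=[N-:9]`. Its three reacting atoms run in a chain: C3, N4, N9. C3 carries one hydrogen and the ester group, whose carbonyl carbon is bonded directly to C3. The second oxygen of that ester carries a tert-butyl group. As drawn, N4 has a positive formal charge and N9 a negative one, and N9 is the terminal atom, with N4 as its only neighbour.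

The alkyne is `[CH:7]#[C:6]Cl`, a molecule with two carbons. C6 bears the chlorine atom, C7 bears a hydrogen, and the triple bond joins them.

Now follow the labels. C3 bonds to C6, and N9 bonds to C7. So the carbon that bears the ester group ends up bonded to the carbon that bears the chlorine atom, and the terminal nitrogen ends up bonded to the carbon that bears the hydrogen. Nothing breaks outright in the drawing: every atom of both molecules is still there in the product.

That product is `CC(C)(C)OC(=O)[C@H:3]1[N:4]=[N:9][CH:7]=[C:6]1Cl`, a ring of five atoms, which run C3, N4, N9, C7, C6 around the ring. N4 and N9 carry no formal charge there. C6 keeps its chlorine atom and C7 keeps its hydrogen, with a double bond between those two carbons. C3 keeps its hydrogen and its ester group, and it now has four different neighbours, drawn in one configuration.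

At the saddle point, the calculation has the reacting atoms C3, N4, N9, C7 and C6 in a ring of five atoms, and the ester carbonyl group is s-trans to the C3-N4 bond. A path was followed from that saddle point down to both ends.

How far a bond has come means the share that it has made of its change in Wiberg bond order between the path's two ends; energies are electronic, at B3LYP-D3(BJ)/def2-SVP, in the gas phase, counted from the complex of the two partners. 21.0 kcal/mol up to the saddle point, -45.0 kcal/mol from end to end of the path. At the saddle point C3-C6 measures 2.25 Å (bond order 0.30) and N9-C7 measures 2.27 Å (bond order 0.28). The 233 steps of its class, computed alike, have a median of 27% for how far the two forming bonds have come at the saddle point, and eight of ten lie between 23% and 30%; here it is 27% on the mean: this step lies inside that span. Cut in two at their median reaction energy, -44.0 kcal/mol, these steps part so: the more downhill half has its saddle points at a median of 25%, the other half at 28%: in this class the bonds have come less far at the saddle points of the more downhill steps; this step is of the more downhill half. Taken class by class, 87 classes computed alike: the classes' saddle points lie at a median of 27% in the third with the most downhill median reaction energies (-107.9 kcal/mol to -31.5 kcal/mol), 39% in the middle third, 51% in the third at the uphill end (-9.5 kcal/mol to +39.7 kcal/mol); this step's class, at -44.0 kcal/mol, belongs to the first third; for related steps textbooks know this direction, the more downhill the earlier the saddle point, as the Hammond postulate. Eight of ten or more of the steps of this step's class keep within 4 points of its median; allow for as much on a next step of the class; less far the more downhill that next step is.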